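In the open chain `COC/[CH:9]=[CH:5]\[CH:7]=[CH:4]/[CH:8]=[C:1]=O` a methoxymethyl group sits on C9 at one end, and at the other end C1 is a ketene carbon, with double bonds to C8 and to oxygen. C9, C5, C7, C4 and C8 each carry one hydrogen, and no other group stands near the reacting atoms. The product as drawn is `COC[C@H:9]1[CH:5]=[CH:7][CH:4]=[CH:8][C:1]1=O`. C1-C9 forms, and C9, still bearing the methoxymethyl group, becomes the ring neighbour of the carbonyl carbon C1. C1-C8, C4-C7 and C5-C9 each drop to a single bond, while C8-C4 and C7-C5 each rise to a double bond. The step drawn here, read from left to right, is a six-electron ring closure of a dienylketene to a cyclohexa-2,4-dienone.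

Before I plan around a barrier for this step, I want to see what it reads at several levels. The saddle point and the minima on both sides were optimised at B3LYP-D3(BJ)/def2-SVP in the gas phase, and every other level here is a single point on those same geometries. How high is the barrier at the level that found the geometry? What does each other level give for the barrier and the reaction energy, and how large is each shift?

Unless something else is named, an energy here is an electronic energy at B3LYP-D3(BJ)/def2-SVP in the gas phase, and a barrier is counted from the reactant at its lowest located minimum. The calculation finds a barrier in electronic energy above the reactant at its lowest located minimum at B3LYP-D3(BJ)/def2-SVP in the gas phase that comes to 13.7 kcal/mol. The step also carries a -26.0 kcal/mol reaction energy in electronic energy between the separate, relaxed molecules of the two sides at B3LYP-D3(BJ)/def2-SVP in the gas phase.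

Take B3LYP/6-31G(d) next, on the same geometries. This single point yields a barrier in electronic energy above the reactant at its lowest located minimum at B3LYP/6-31G(d)//B3LYP-D3(BJ)/def2-SVP in the gas phase that comes to 16.5 kcal/mol. The two sides are separated by a -23.0 kcal/mol reaction energy in electronic energy between the separate, relaxed molecules of the two sides at B3LYP/6-31G(d)//B3LYP-D3(BJ)/def2-SVP in the gas phase. In electronic energy in the gas phase, the change from B3LYP-D3(BJ)/def2-SVP to B3LYP/6-31G(d)//B3LYP-D3(BJ)/def2-SVP raises the barrier, counted from the reactant at its lowest located minimum, by 2.8 kcal/mol.

Then comes ωB97X-D/6-311+G(d,p). The step now has a barrier in electronic energy above the reactant at its lowest located minimum at ωB97X-D/6-311+G(d,p)//B3LYP-D3(BJ)/def2-SVP in the gas phase that comes to 16.9 kcal/mol. For the two sides there is a -27.0 kcal/mol reaction energy in electronic energy between the separate, relaxed molecules of the two sides at ωB97X-D/6-311+G(d,p)//B3LYP-D3(BJ)/def2-SVP in the gas phase. In electronic energy in the gas phase, the change from B3LYP-D3(BJ)/def2-SVP to ωB97X-D/6-311+G(d,p)//B3LYP-D3(BJ)/def2-SVP raises the barrier, counted from the reactant at its lowest located minimum, by 3.2 kcal/mol.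

The remaining level is ωB97M-V/def2-TZVP. Its single point gives a barrier in electronic energy above the reactant at its lowest located minimum at ωB97M-V/def2-TZVP//B3LYP-D3(BJ)/def2-SVP in the gas phase that comes to 16.3 kcal/mol. Between the two sides stands a -26.9 kcal/mol reaction energy in electronic energy between the separate, relaxed molecules of the two sides at ωB97M-V/def2-TZVP//B3LYP-D3(BJ)/def2-SVP in the gas phase. In electronic energy in the gas phase, the change from B3LYP-D3(BJ)/def2-SVP to ωB97M-V/def2-TZVP//B3LYP-D3(BJ)/def2-SVP raises the barrier, counted from the reactant at its lowest located minimum, by 2.7 kcal/mol.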